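`CO[C:1]1=[N:8][C@H:7](OC(F)(F)F)[CH2:2]1`

A: Four bonds change in this step: C2-C7, C2-C1, N8-C7 and C1-N8, all of them in the ring of `CO[C:1]1=[N:8][C@H:7](OC(F)(F)F)[CH2:2]1>>CO[C:1](/[N:8]=[CH:7]/OC(F)(F)F)=[CH2:2]`.

B: Which of them goes which way?

A: C2-C7 breaks. C2-C1 rises to a double bond and N8-C7 rises to a double bond, while C1-N8 drops to a single bond. The step drawn here, read from left to right, is a four-electron ring opening of a 1-azetine.

B: What sits on those atoms?

A: The drawn ring has four members and carries two substituents. C1 bears the methoxy group. C7 bears the trifluoromethoxy group and one hydrogen. C2 is a methylene, and N8 carries no substituent.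

B: Then the questions are plain. How far does C2-C7 stretch on the way to the saddle point? Do the two new double bonds build up in pace with the ring opening, or does one bond run ahead of the others? Which of C2 and C7 takes up electron density as the bond opens? And how high is the climb?

A: Take the length. The path starts with C2-C7 measuring 1.56 Å at the reactant end of the path, and the optimised saddle point has C2-C7 measuring 2.14 Å at the transition state.

B: How far is that in terms of bonding?

A: Bond orders are Wiberg bond orders in the IAO basis and charges are IAO charges, at B3LYP-D3(BJ)/def2-SVP. The saddle point carries a bond order of 0.51 for C2-C7 at the transition state, and C2-C7 has covered 50% of the way to its product bond order.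

B: And the other three bonds?

A: Beside it stand a bond order of 1.30 for C2-C1, a bond order of 1.33 for N8-C7 and a bond order of 1.40 for C1-N8. The saddle point is central. The path has a single stage.

B: Which carbon takes up the electrons?

A: Compare each atom at both points. The calculation has a charge of -0.31 e on C2 at the reactant end of the path and a charge of -0.41 e on C2 at the transition state. The other end of the breaking bond has a charge of 0.20 e on C7 at the reactant end of the path and a charge of 0.22 e on C7 at the transition state.

B: Now the height, and how much of it hangs on the functional?

A: The level is ωB97M-V/def2-TZVP//B3LYP-D3(BJ)/def2-SVP in the gas phase and the energies are given in free energy (low modes after Grimme, 1 M), unless something else is named; a barrier is counted from the reactant at its lowest located minimum. With the saddle point and the minima on both sides kept as optimised at B3LYP-D3(BJ)/def2-SVP, the barrier in free energy (low modes after Grimme, 1 M) above the reactant at its lowest located minimum in the gas phase comes to 27.7 kcal/mol at B3LYP-D3(BJ)/def2-SVP, 32.2 kcal/mol at M06-2X/6-311+G(d,p), 31.8 kcal/mol at M06-2X/def2-TZVP, 31.0 kcal/mol at PBE0-D3(BJ)/def2-TZVP and 32.3 kcal/mol at ωB97M-V/def2-TZVP.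

B: What happens to that barrier once a polar solvent surrounds the molecule?

A: Going from the gas phase to the SMD (solvation model based on density) continuum model of acetonitrile at B3LYP-D3(BJ)/def2-SVP, in electronic energy, raises the barrier, counted from the reactant at its lowest located minimum, by 3.0 kcal/mol.

B: Where does the step end?

A: The open-chain product `C=C(/N=C/OC(F)(F)F)OC` stands at a reaction energy in free energy (low modes after Grimme, 1 M) between the separate, relaxed molecules of the two sides at ωB97M-V/def2-TZVP//B3LYP-D3(BJ)/def2-SVP in the gas phase that comes to 1.3 kcal/mol.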